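`c1csc(/[CH:4]=[CH:6]/[CH:8]=[CH2:7])c1.O=C[CH:3]=[CH2:2]`

The bonds to make and break run between the labelled atoms C2, C3, C4, C6, C7 and C8 of this reaction: `c1csc(/[CH:4]=[CH:6]/[CH:8]=[CH2:7])c1.O=C[CH:3]=[CH2:2]>>O=C[C@H:3]1[CH2:7][CH:8]=[CH:6][C@@H:4](c2cccs2)[CH2:2]1`. As drawn, from left to right, this step is a Diels-Alder reaction. The first molecule, `[CH2:7]=[CH:8]/[CH:6]=[CH:4]/c1cccs1`, is a chain of four carbons in the order C4, C6, C8, C7, with double bonds at C6-C4 and C7-C8. C4 carries a thiophene ring, attached through the ring carbon next to sulfur, and C7 is a methylene end. The second molecule, `[CH2:2]=[CH:3]C=O`, is acrolein: its double bond C3-C2 has a formyl group on C3 and a methylene end at C2. Two bonds form, C7-C3 and C4-C2, and none breaks. C7-C8, C6-C4 and C3-C2 each drop to a single bond, and C8-C6 rises to a double bond. New in the product, `O=C[C@H:3]1[CH2:7][CH:8]=[CH:6][C@@H:4](c2cccs2)[CH2:2]1`, is a six-membered carbon ring. C3 now bears the formyl group and C4 the thiophene ring, each as a stereocentre with one hydrogen, while C7 and C2 are ring methylene groups.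
One level throughout, B3LYP-D3(BJ)/def2-SVP, gas phase, geometries and harmonic frequencies included; in this class two molecules meet at the saddle point; each barrier is taken from the separated molecules. Vibrations keep half a quantum each even at absolute zero: the zero-point energy; its change on the way to the saddle point goes into the barrier. This step has an electronic barrier of 11.7 kcal/mol; with zero-point energy it stands at 13.9 kcal/mol: a correction of +2.2 kcal/mol. 3,922 steps of the class are counted: their median correction is +1.7 kcal/mol, and four of five run from +1.3 kcal/mol to +2.1 kcal/mol; this step's correction lies over that range. A margin of 0.4 kcal/mol around the electronic barrier plus 1.7 kcal/mol took in at least four in five of these steps: keep it for a further step. Here: 13.4 kcal/mol by the sum, 13.9 kcal/mol by the calculation: 0.5 kcal/mol apart, outside the margin.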